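A: Read the groups off the drawing: `CC/[CH:1]=[CH:7]\[O:3][CH2:2][CH:4]=[CH2:9]>>CC[C@@H:1]([CH2:9][CH:4]=[CH2:2])[CH:7]=[O:3]`.

B: What sits on the reacting atoms at the left end?

A: C1 carries an ethyl group and a hydrogen. Its double-bonded partner C7 carries a hydrogen and the oxygen O3. The ethyl group and O3 stand on the same side of that double bond.

B: And on the far side of the oxygen?

A: O3 is joined to the methylene carbon C2, C2 to the methine carbon C4, and C4 is double-bonded to the terminal methylene carbon C9. That is an allyl group on oxygen.

B: So the molecule is an allyl vinyl ether with an ethyl group at the vinyl end?

A: Yes. Count along the chain: C1, C7, O3, C2, C4, C9. That makes six atoms, with a double bond at each end, and O3-C2 is the middle bond.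

B: What does the product say about those two ends?

A: In the product C1 is bonded to C9, and O3 has no bond to C2. The two ends of the chain have met, and the chain has come apart at its middle bond.

B: What has become of the oxygen and of C2?

A: The product is an aldehyde, with O3 double-bonded to C7. C2 is now the methylene end of a new terminal alkene, double-bonded to C4.

B: And C1?

A: C1 carries four different groups in the product: the ethyl group, a hydrogen, the aldehyde carbon C7 and the allyl chain through C9. It is a stereocentre, drawn with one configuration.

B: What shape does the calculation find at the transition state?

A: There the reacting atoms form a ring of six atoms, and the ring is a chair.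

B: How high is that saddle point?

A: Each number in a solvent rests on single points at the gas-phase geometries, in electronic energy at B3LYP-D3(BJ)/def2-SVP, and is set against the gas phase; the barrier is counted from the minimum at the reactant end of the path; up to 0.5 kcal/mol counts as about the same.

B: The calculation finds a barrier of 25.9 kcal/mol in the gas phase for this step.

A: In acetonitrile the conductor-like model lowers the barrier by 0.9 kcal/mol and SMD lowers it by 0.6 kcal/mol.

B: In toluene the conductor-like model lowers the barrier by 0.5 kcal/mol and SMD lowers it by 0.4 kcal/mol: both count as about the same as in the gas phase.

A: Acetonitrile and toluene leave the barrier about where the other does, 0.4 kcal/mol apart, both in the conductor-like model.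

B: Charges are IAO charges.

A: The labelled atoms are C1, C7, O3, C2, C4 and C9 as drawn: C1-C9 forms, O3-C2 breaks, C7-O3 and C2-C4 each rise to a double bond, and C1-C7 and C4-C9 each drop to a single bond.

B: The labelled atoms bear 0.18 e more charge, whatever its sign, at the transition state than at the reactant end of the path.

A: Take 100 steps computed alike whose labelled atoms bear over 0.10 e more charge, signs aside, at the transition state: acetonitrile in the conductor-like model lowers the barrier in 64 of them, leaves it about the same in 20 and raises it in 16; this step is among the 64 with the lower barrier; in SMD acetonitrile lowers this step's barrier.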